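What can be read off the drawings before any number is asked for? The isocyanate `CC(O)(O)[N:9]=[C:1]=O` carries on its nitrogen N9 a carbon that bears a methyl group and two hydroxyl groups; N9 is doubly bonded to C1, and C1 is doubly bonded to an oxygen. The alkene `C=[CH:7]C` has at its inner carbon C7 a methyl group, the hydrogen H7 and the double bond to a terminal methylene. In the product `C=[C:7](C)[C:1](=O)[NH:9]C(C)(O)O` C7 is joined to C1 and the former H7 sits on N9. So C1-C7 forms, N9-H7 forms, C7-H7 breaks, and N9-C1 drops to a single bond. The reacting atoms C1, N9, H7 and C7 make a ring of four atoms at the transition state.

What would one say from the structures alone? The forecaster reasoned that a vinylic bond to hydrogen should be hard to break and that the alkene should be a poor attacker of C1. It thought the methyl group on C7 and the diol-bearing group on N9 would change this little, so it expected a costly climb. The forecaster pictured the carbon-carbon bond as the one to move first, with C7-H7 expected to give way only once that contact had shortened. The forecaster concluded that the transition state should then be late. It thought that nothing could pause on the way, so the path would run in one stage.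

To test any of this, two conventions have to be known. On the energies: what follows is electronic energy at B3LYP-D3(BJ)/def2-SVP in the gas phase wherever nothing else is named, with each barrier counted from the complex of the two partners. On the bonds: the bond orders are of Wiberg's kind, in the IAO basis.

Where do the three bonds stand in the first part of the stretch, and what has been paid there? Looking at the contact between C7 and C1 and at H7 between its two neighbours, 26% into the stretch of the path in which the bonds change, the electronic energy at B3LYP-D3(BJ)/def2-SVP in the gas phase stands at 42.8 kcal/mol above the complex of the two partners; C1-C7 is 2.06 Å long (bond order 0.21), N9-H7 is 1.94 Å long (0.01), C7-H7 is 1.09 Å long (0.84).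

The next thing to know is the top of the path, where the same three distances are worth reading again. In the optimised saddle point, 69% into that stretch the energy stands at 60.9 kcal/mol; C1-C7 is 1.68 Å long (bond order 0.66), N9-H7 is 1.61 Å long (0.21), C7-H7 is 1.24 Å long (0.51).

How high is that top? The path's own summit is a barrier of 60.9 kcal/mol in electronic energy above the complex of the two partners at B3LYP-D3(BJ)/def2-SVP in the gas phase. A second level on the same geometry returns a barrier of 61.8 kcal/mol in electronic energy above the complex of the two partners at ωB97M-V/def2-TZVP//B3LYP-D3(BJ)/def2-SVP in the gas phase. Against this height, the blind forecast of 45.0 kcal/mol for the barrier in electronic energy above the complex of the two partners at B3LYP-D3(BJ)/def2-SVP in the gas phase came out 15.9 kcal/mol too low.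

Where on the way from reactants to amide does the summit belong? The blind forecast that the transition state would be late does not hold: judged by how far the bond changes have come, the transition state is central.

Is there any pause between the changes? On the number of stages, the forecast that the path would run in one stage holds: along the path the bonds change in one stage.

Which sequence can be stated at all? For the two bonds being made, along the path N9-H7 lags behind C1-C7. For the carbon-carbon bond and the bond from C7 to its hydrogen, the blind forecast that C1-C7 would change before C7-H7 along the path has the numbers leaning in its favour: they put C1-C7 ahead, though not by enough on every measure for a firm call.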